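`C[N+:4](C)([O-:5])[CH2:8]/[CH:9]=[CH:7]/CC#N`

Nitrogen N4 carries a formal positive charge and is bonded to two methyl groups, to O5, which carries the formal negative charge, and to the methylene carbon C8. C8 is attached to C9, and C9 is double-bonded to C7, so N4 stands on an allylic position. C7, the other end of that double bond, bears a methylene group that ends in the cyano group. The step as drawn is `C[N+:4](C)([O-:5])[CH2:8]/[CH:9]=[CH:7]/CC#N>>C[N:4](C)[O:5][C@@H:7](CC#N)[CH:9]=[CH2:8]`. The step drawn here, read from left to right, is a [2,3]-Meisenheimer rearrangement of an allylic amine oxide. Reading the two sides against each other, O5 ends up on C7, and N4 ends up neutral, with two methyl groups and O5 as its neighbours. So C7-O5 forms and C8-N4 breaks. C9-C8 rises to a double bond and C7-C9 drops to a single bond, which leaves a terminal vinyl group on C7. The saddle point and the minima on both sides were optimised at B3LYP-D3(BJ)/def2-SVP; every other level named below is a single point on those geometries. How high is the barrier for this reorganisation of bonds, and what is the energy balance between the two sides? How far do those numbers differ from one level to the next? The setting, unless another is named: electronic energy, B3LYP-D3(BJ)/def2-SVP, the gas phase, with a barrier measured from the reactant at its lowest located minimum. For this step the calculation finds a barrier of 9.6 kcal/mol above the reactant at its lowest located minimum, in electronic energy at B3LYP-D3(BJ)/def2-SVP in the gas phase. The overall balance of the step is a reaction energy of -16.8 kcal/mol between the reactant and the product, each at its lowest located minimum, in electronic energy at B3LYP-D3(BJ)/def2-SVP in the gas phase. The first single point keeps the same functional and exchanges the basis set. It yields a barrier of 12.5 kcal/mol above the reactant at its lowest located minimum, in electronic energy at B3LYP-D3(BJ)/def2-TZVP//B3LYP-D3(BJ)/def2-SVP in the gas phase. For the overall balance it yields a reaction energy of -12.9 kcal/mol between the reactant and the product, each at its lowest located minimum, in electronic energy at B3LYP-D3(BJ)/def2-TZVP//B3LYP-D3(BJ)/def2-SVP in the gas phase. In electronic energy in the gas phase, the change from B3LYP-D3(BJ)/def2-SVP to B3LYP-D3(BJ)/def2-TZVP//B3LYP-D3(BJ)/def2-SVP raises the barrier, counted from the reactant at its lowest located minimum, by 2.9 kcal/mol. Next comes a second functional, paired at first with the basis set of the optimisation. Here the step has a barrier of 15.4 kcal/mol above the reactant at its lowest located minimum, in electronic energy at ωB97X-D/def2-SVP//B3LYP-D3(BJ)/def2-SVP in the gas phase. Its overall balance is a reaction energy of -17.5 kcal/mol between the reactant and the product, each at its lowest located minimum, in electronic energy at ωB97X-D/def2-SVP//B3LYP-D3(BJ)/def2-SVP in the gas phase. In electronic energy in the gas phase, the change from B3LYP-D3(BJ)/def2-SVP to ωB97X-D/def2-SVP//B3LYP-D3(BJ)/def2-SVP raises the barrier, counted from the reactant at its lowest located minimum, by 5.8 kcal/mol. The same functional is then paired with the basis set of the first single point. The step now has a barrier of 18.6 kcal/mol above the reactant at its lowest located minimum, in electronic energy at ωB97X-D/def2-TZVP//B3LYP-D3(BJ)/def2-SVP in the gas phase. Its overall balance is a reaction energy of -13.4 kcal/mol between the reactant and the product, each at its lowest located minimum, in electronic energy at ωB97X-D/def2-TZVP//B3LYP-D3(BJ)/def2-SVP in the gas phase. In electronic energy in the gas phase, the change from B3LYP-D3(BJ)/def2-SVP to ωB97X-D/def2-TZVP//B3LYP-D3(BJ)/def2-SVP raises the barrier, counted from the reactant at its lowest located minimum, by 9.0 kcal/mol. The final level brings a third functional and a third basis set. With it the calculation arrives at a barrier of 19.2 kcal/mol above the reactant at its lowest located minimum, in electronic energy at M06-2X/6-31G(d)//B3LYP-D3(BJ)/def2-SVP in the gas phase. The overall balance stands at a reaction energy of -16.9 kcal/mol between the reactant and the product, each at its lowest located minimum, in electronic energy at M06-2X/6-31G(d)//B3LYP-D3(BJ)/def2-SVP in the gas phase. In electronic energy in the gas phase, the change from B3LYP-D3(BJ)/def2-SVP to M06-2X/6-31G(d)//B3LYP-D3(BJ)/def2-SVP raises the barrier, counted from the reactant at its lowest located minimum, by 9.6 kcal/mol.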